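In the diene `[CH2:6]=[CH:7]/[CH:2]=[CH:5]/OC(C)=O` an acetoxy group sits on the terminal carbon C5, while the other terminus, C6, is an unsubstituted methylene end; C2 and C7 are the two inner carbons. In the alkene `[CH2:3]=[CH:1][N+](=O)[O-]` the nitro group sits on C1, and C3 is a plain methylene carbon. With labels, the step is `CC(=O)O/[CH:5]=[CH:2]/[CH:7]=[CH2:6].O=[N+]([O-])[CH:1]=[CH2:3]>>CC(=O)O[C@H:5]1[CH:2]=[CH:7][CH2:6][C@@H:1]([N+](=O)[O-])[CH2:3]1`. The product `CC(=O)O[C@H:5]1[CH:2]=[CH:7][CH2:6][C@@H:1]([N+](=O)[O-])[CH2:3]1` is a six-membered carbocycle in which the acetoxy-bearing carbon and the nitro-bearing carbon are separated by the methylene carbon C3. Two bonds form: C6-C1 is a new bond between the free diene end and the nitro-bearing carbon, and C5-C3 is a new bond between the acetoxy-bearing carbon and the alkene methylene. In the same step C6-C7 drops to a single bond, C2-C5 drops to a single bond, C1-C3 drops to a single bond, and C7-C2 rises to a double bond. At the saddle point the reacting atoms form a ring of six atoms, and its shape is endo. How high does this saddle point lie above the two reactants, how does the product side compare with them in energy, and how far does each answer depend on the level at which the energy is evaluated? A convention is needed for the energies: the level is B3LYP-D3(BJ)/def2-SVP in the gas phase and the energies are given in electronic energy, unless something else is named; a barrier is counted from the separated molecules. The saddle point and the minima on both sides were optimised at this level, and every other level is a single point on those structures. For the geometry's own level the calculation finds a 7.1 kcal/mol barrier in electronic energy above the separated molecules at B3LYP-D3(BJ)/def2-SVP in the gas phase. The product side comes with a reaction energy in electronic energy between the separate, relaxed molecules of the two sides at B3LYP-D3(BJ)/def2-SVP in the gas phase that comes to -50.7 kcal/mol. With the dispersion term left out, the single points yield a 17.3 kcal/mol barrier in electronic energy above the separated molecules at B3LYP/def2-SVP//B3LYP-D3(BJ)/def2-SVP in the gas phase. The part of that term is stated separately: at B3LYP-D3(BJ)/def2-SVP, in electronic energy, the D3(BJ) dispersion term lowers the barrier, counted from the separated molecules, by 10.2 kcal/mol. The corresponding single points for the two sides give a reaction energy in electronic energy between the separate, relaxed molecules of the two sides at B3LYP/def2-SVP//B3LYP-D3(BJ)/def2-SVP in the gas phase that comes to -40.6 kcal/mol. The remaining level differs in both functional and basis set, and it gives a 14.0 kcal/mol barrier in electronic energy above the separated molecules at ωB97M-V/def2-TZVP//B3LYP-D3(BJ)/def2-SVP in the gas phase. Its single points on the two sides lead to a reaction energy in electronic energy between the separate, relaxed molecules of the two sides at ωB97M-V/def2-TZVP//B3LYP-D3(BJ)/def2-SVP in the gas phase that comes to -51.6 kcal/mol. Against the geometry's own level, in electronic energy in the gas phase, the change from B3LYP-D3(BJ)/def2-SVP to ωB97M-V/def2-TZVP//B3LYP-D3(BJ)/def2-SVP raises the barrier, counted from the separated molecules, by 6.8 kcal/mol.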